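`CC(=O)CC[N:3]1[C:8](=O)[N:6](CCC(C)=O)[C:4]1=O`

Each of the two ring nitrogens, N3 and N6, carries a chain of two methylene groups that ends in an acetyl group. Each of the two ring carbons, C4 and C8, carries a carbonyl oxygen and stands between both nitrogens, and the two chains are alike. The step as drawn is `CC(=O)CC[N:3]1[C:8](=O)[N:6](CCC(C)=O)[C:4]1=O>>CC(=O)CC[N:3]=[C:8]=O.CC(=O)CC[N:6]=[C:4]=O`. The reactant holds a four-membered ring of alternating nitrogen and carbon atoms.

As drawn, from left to right, this step is an uncatalysed cycloreversion of an isocyanate dimer (a 1,3-diazetidine-2,4-dione), computed in the gas phase.

Read from the drawing, two bonds break: N3-C4 and C8-N6. N3-C8 rises to a double bond, and N6-C4 rises to a double bond. Each nitrogen thus leaves with one ring carbon and its oxygen, and the two products are the same molecule. The saddle point and the minima on both sides were optimised at B3LYP-D3(BJ)/def2-SVP, and each further level is a single point on those geometries. How high is the barrier at each level? How far does each level shift it? What energy separates the ring from the two isocyanate molecules?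

Unless something else is named, barriers are counted from the reactant at its lowest located minimum and given in electronic energy, in the gas phase, at B3LYP-D3(BJ)/def2-SVP. The series opens with the single point that keeps the basis set: from B3LYP-D3(BJ)/def2-SVP to B3LYP/def2-SVP//B3LYP-D3(BJ)/def2-SVP the barrier, counted from the reactant at its lowest located minimum, moves by 0.1 kcal/mol: the two values count as about the same; both barriers are in electronic energy in the gas phase. The next single point changes both functional and basis set: from B3LYP-D3(BJ)/def2-SVP to M06-2X/6-311+G(d,p)//B3LYP-D3(BJ)/def2-SVP the barrier, counted from the reactant at its lowest located minimum, moves by 0.1 kcal/mol: the two values count as about the same; both barriers are in electronic energy in the gas phase. Two further levels share one basis set. For the first of these, from B3LYP-D3(BJ)/def2-SVP to ωB97M-V/def2-TZVP//B3LYP-D3(BJ)/def2-SVP the barrier, counted from the reactant at its lowest located minimum, moves by 0.1 kcal/mol: the two values count as about the same; both barriers are in electronic energy in the gas phase. For the second, from B3LYP-D3(BJ)/def2-SVP to ωB97X-D/def2-TZVP//B3LYP-D3(BJ)/def2-SVP the barrier, counted from the reactant at its lowest located minimum, rises by 2.6 kcal/mol; both barriers are in electronic energy in the gas phase.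

Now the barriers themselves, in the same order: Level after level on the same structures (the saddle point and the minima on both sides, from B3LYP-D3(BJ)/def2-SVP), the barrier in electronic energy above the reactant at its lowest located minimum in the gas phase reads 33.5 kcal/mol at B3LYP-D3(BJ)/def2-SVP, 33.4 kcal/mol at B3LYP/def2-SVP, 33.4 kcal/mol at M06-2X/6-311+G(d,p), 33.6 kcal/mol at ωB97M-V/def2-TZVP and 36.1 kcal/mol at ωB97X-D/def2-TZVP.

The remaining question concerns the two ends of the path, with the ring on one side and the two isocyanate molecules on the other. At the level of the geometries, the calculation finds a reaction energy of 19.6 kcal/mol at B3LYP-D3(BJ)/def2-SVP in the gas phase, in electronic energy, between the separate, relaxed molecules of the two sides. The single point that keeps the basis set has a reaction energy of 9.8 kcal/mol at B3LYP/def2-SVP//B3LYP-D3(BJ)/def2-SVP in the gas phase, in electronic energy, between the separate, relaxed molecules of the two sides. Next in the series stands a reaction energy of 16.6 kcal/mol at M06-2X/6-311+G(d,p)//B3LYP-D3(BJ)/def2-SVP in the gas phase, in electronic energy, between the separate, relaxed molecules of the two sides. The two levels that share a basis set have a reaction energy of 17.7 kcal/mol at ωB97M-V/def2-TZVP//B3LYP-D3(BJ)/def2-SVP in the gas phase, in electronic energy, between the separate, relaxed molecules of the two sides and a reaction energy of 16.2 kcal/mol at ωB97X-D/def2-TZVP//B3LYP-D3(BJ)/def2-SVP in the gas phase, in electronic energy, between the separate, relaxed molecules of the two sides.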